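The first thought on seeing `C=C/[CH:7]=[N+:5](/C)[CH2-:3].Cl[C:6]#[CH:1]>>C=C[C@@H:7]1[N:5](C)[CH2:3][CH:1]=[C:6]1Cl` would be that two new carbon-carbon bonds should close a five-membered ring.

As drawn, from left to right, this step is a 1,3-dipolar cycloaddition of an azomethine ylide to an alkyne.

Partner A is `C=C/[CH:7]=[N+:5](\[CH2-:3])C`, which bears C3, N5 and C7, and partner B is `[CH:1]#[C:6]Cl`, which bears C1 and C6. Read off the drawing, C3 is a methylene end, C7 bears the vinyl group, N5 bears the methyl group and a formal positive charge, C6 bears the chlorine and C1 bears a hydrogen. The bonds that form are C3-C1 and C7-C6, and the ring they close holds C3, N5, C7, C6 and C1.

Which way should the electrons go, and what should that mean for the barrier? The forecaster reasoned that partner A would be rich in electrons, with a high-lying occupied orbital. It reasoned that the main interaction should be donation from partner A into the empty orbital of partner B. The forecaster thought that the chlorine should pull density from the triple bond and make it a reasonable acceptor. The forecaster judged that this donation should decide the height of the barrier above the complex.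

What should the transition state look like? The forecaster expected a ring still quite open at that point. It reasoned that the energy released on forming the ring should place the transition state early.

Which new bond should be the shorter one? The forecaster reasoned that C3 should carry the larger coefficient of the dipole and should meet the terminal carbon C1. It thought the pairing of the vinyl-bearing C7 with the chlorine-bearing C6 would be less well matched. So the forecaster expected C3-C1 to be the shorter of the two at the transition state, with both still distant from their final lengths.

How far apart do the reacting carbons stand? The optimised structure has a C7-C6 distance of 2.57 Å at the transition state. The forecast of 2.45 Å for C7-C6 was 0.12 Å too short, which counts as a hit. For the other new bond, the calculation has a C3-C1 distance of 2.49 Å. The forecast of 2.25 Å for C3-C1 was 0.24 Å too short. The finished ring has a C7-C6 distance of 1.52 Å at the product end of the path and a C3-C1 distance of 1.50 Å.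

How high is the barrier? The setting, unless another is named: electronic energy with zero-point energy, ωB97M-V/def2-TZVP//B3LYP-D3(BJ)/def2-SVP, the gas phase, with a barrier measured from the complex of the two partners. The step has a barrier that comes to 5.3 kcal/mol above the complex of the two partners, in electronic energy with zero-point energy at ωB97M-V/def2-TZVP//B3LYP-D3(BJ)/def2-SVP in the gas phase. The blind forecast of 9.5 kcal/mol for the barrier in electronic energy with zero-point energy above the complex of the two partners at ωB97M-V/def2-TZVP//B3LYP-D3(BJ)/def2-SVP in the gas phase was 4.2 kcal/mol too high. And the overall energy change? The step as a whole has a reaction energy of -81.4 kcal/mol between the minima at the two ends of the path, in electronic energy with zero-point energy at ωB97M-V/def2-TZVP//B3LYP-D3(BJ)/def2-SVP in the gas phase.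

What does it cost to bring each partner into shape? The electronic distortion energy of partner A at B3LYP-D3(BJ)/def2-SVP in the gas phase, 4.2 kcal/mol, is smaller than that of partner B, 7.5 kcal/mol. Set against that cost stands an electronic interaction energy of -13.2 kcal/mol between the two distorted partners at the transition state at B3LYP-D3(BJ)/def2-SVP in the gas phase.

How far have the bonds come at the saddle point? By bond order is meant the Wiberg bond order in the IAO basis, by charge the IAO charge, at B3LYP-D3(BJ)/def2-SVP. The two new bonds show a bond order of 0.16 for C7-C6 at the transition state and a bond order of 0.21 for C3-C1. Partner A has a bond order of 1.29 for C7-N5 and a bond order of 1.35 for N5-C3, and partner B has a bond order of 2.61 for C6-C1. C7-C6 has made 15% of its change in bond order, and C3-C1 has made 19% of its change in bond order. On average the two forming bonds stand at 17% of their change in bond order. C3-C1 and C7-C6 are about equally far along at the transition state. The blind forecast that the transition state would be early holds: this is an early transition state.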